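`[CH:6]#[N+:3][NH-:9].CC/[CH:2]=[N:8]/c1ccccc1`

I start from the ring of five reacting atoms, C6, N3, N9, C2 and N8, and from the step as drawn: `[CH:6]#[N+:3][NH-:9].CC/[CH:2]=[N:8]/c1ccccc1>>CC[C@H:2]1[NH:9][N:3]=[CH:6][N:8]1c1ccccc1`. As drawn, from left to right, this step is a 1,3-dipolar cycloaddition of a nitrile imine to an imine. Two bonds form, C6-N8 and N9-C2. N8-C2 drops to a single bond, and C6-N3 drops from a triple to a double bond. The product carries a five-membered ring, with an ethyl group on C2 and a phenyl group on N8.

Now the questions. How high is the saddle point? Which number do I quote for it? Does that number change with the kind of energy? Which way does each correction go? And where does the step end? I take these in turn, beginning from the bare electronic energy.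

I fix my convention: unless something else is named, barriers are counted from the separated molecules and given in electronic energy, in the gas phase, at ωB97M-V/def2-TZVP//B3LYP-D3(BJ)/def2-SVP. My starting figure from the calculation is a barrier of 4.4 kcal/mol above the separated molecules, in electronic energy at ωB97M-V/def2-TZVP//B3LYP-D3(BJ)/def2-SVP in the gas phase.

Zero-point energy is my next stop. With it included, the calculation has a barrier of 6.2 kcal/mol above the separated molecules, in electronic energy with zero-point energy at ωB97M-V/def2-TZVP//B3LYP-D3(BJ)/def2-SVP in the gas phase. At B3LYP-D3(BJ)/def2-SVP in the gas phase, electronic energy with zero-point energy in place of electronic energy raises the barrier, counted from the separated molecules, by 1.8 kcal/mol.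

The enthalpy of activation is the heat that must go in, at constant pressure, to carry the reactants up to the transition state. For this saddle point the computed value is a barrier of 5.5 kcal/mol above the separated molecules, in enthalpy at ωB97M-V/def2-TZVP//B3LYP-D3(BJ)/def2-SVP in the gas phase.

Free energy is my next stop. I write down a barrier of 18.1 kcal/mol above the separated molecules, in free energy (harmonic, 1 atm) at ωB97M-V/def2-TZVP//B3LYP-D3(BJ)/def2-SVP in the gas phase. At B3LYP-D3(BJ)/def2-SVP in the gas phase, free energy (harmonic, 1 atm) in place of electronic energy raises the barrier, counted from the separated molecules, by 13.7 kcal/mol.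

Now I change the treatment of low modes. That brings me to a barrier of 18.5 kcal/mol above the separated molecules, in free energy (low modes after Grimme, 1 atm) at ωB97M-V/def2-TZVP//B3LYP-D3(BJ)/def2-SVP in the gas phase.

The standard state remains. I switch it and return to harmonic modes. This gives a barrier of 16.2 kcal/mol above the separated molecules, in free energy (harmonic, 1 M) at ωB97M-V/def2-TZVP//B3LYP-D3(BJ)/def2-SVP in the gas phase. I take the low-mode treatment again and land on a barrier of 16.6 kcal/mol above the separated molecules, in free energy (low modes after Grimme, 1 M) at ωB97M-V/def2-TZVP//B3LYP-D3(BJ)/def2-SVP in the gas phase.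

Now the ends of the path. The step has a reaction energy of -50.4 kcal/mol between the minima at the two ends of the path, in electronic energy at B3LYP-D3(BJ)/def2-SVP in the gas phase. It also has a reaction energy of -54.9 kcal/mol between the minima at the two ends of the path, in electronic energy at ωB97M-V/def2-TZVP//B3LYP-D3(BJ)/def2-SVP in the gas phase.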